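Let us put the step on the board and start with the groups around the reacting atoms: `C[Si](C)(C)[C:3]([CH:1]=[CH2:6])=[CH2:4].FC(F)[CH:2]=[O:7]>>C[Si](C)(C)[C:3]1=[CH:1][CH2:6][C@H:2](C(F)F)[O:7][CH2:4]1`. On the left, C3 carries the trimethylsilyl group, is double-bonded to the methylene end C4 and is joined to C1, and C1 is double-bonded to the methylene end C6. On the aldehyde, C2 carries the difluoromethyl group and a hydrogen and is double-bonded to O7. Two bonds form, C6-C2 and C4-O7, so a six-membered ring closes with O7 in it. C2-O7 drops to a single bond, C6-C1 and C3-C4 each drop to a single bond, and C1-C3 rises to a double bond. The step drawn here, read from left to right, is a hetero-Diels-Alder reaction of a diene with a heterodienophile. The transition state we are looking at is the exo one, and its reacting atoms form a ring of six atoms.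

What can we make of this with the structures alone? The forecaster reasoned that the two fluorines pull electron density out of the carbonyl and make C2 very electrophilic. It argued that a thermal carbonyl cycloaddition should be harder than an all-carbon one because the carbonyl pi bond should be strong. It also expected charge to build along a polar path. The fluorines were thought to bring the barrier down from what an unactivated aldehyde would show. The forecaster reasoned that trading a carbonyl pi bond and an alkene pi bond for two new single bonds should be clearly exothermic. It expected less energy to be released than in an all-carbon cycloaddition because the carbonyl pi bond should be strong.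

Now, how high is the climb? Unless something else is named, an energy here is an electronic energy at ωB97M-V/def2-TZVP on geometries from B3LYP-D3(BJ)/def2-SVP in the gas phase and a barrier is counted from the separated molecules. The calculation gives an 18.1 kcal/mol barrier above the separated molecules, in electronic energy at ωB97M-V/def2-TZVP//B3LYP-D3(BJ)/def2-SVP in the gas phase. The blind forecast of 24.0 kcal/mol for the barrier in electronic energy above the separated molecules at ωB97M-V/def2-TZVP//B3LYP-D3(BJ)/def2-SVP in the gas phase lies 5.9 kcal/mol over the calculated value.

Next we keep the geometries and change the level. Level after level on the same structures (the saddle point and the minima on both sides, from B3LYP-D3(BJ)/def2-SVP), the barrier in electronic energy above the separated molecules in the gas phase reads 11.1 kcal/mol at B3LYP-D3(BJ)/def2-SVP, 17.0 kcal/mol at B3LYP/6-31G(d), 13.1 kcal/mol at M06-2X/6-31G(d), 17.8 kcal/mol at M06-2X/def2-TZVP and 18.1 kcal/mol at ωB97M-V/def2-TZVP. We take the shifts one at a time. With B3LYP-D3(BJ)/def2-SVP as the reference, B3LYP/6-31G(d)//B3LYP-D3(BJ)/def2-SVP gives a barrier, counted from the separated molecules, that is 5.9 kcal/mol higher, in electronic energy in the gas phase. Next on the board, with B3LYP-D3(BJ)/def2-SVP as the reference, M06-2X/6-31G(d)//B3LYP-D3(BJ)/def2-SVP gives a barrier, counted from the separated molecules, that is 2.0 kcal/mol higher, in electronic energy in the gas phase. Finally, with B3LYP-D3(BJ)/def2-SVP as the reference, M06-2X/def2-TZVP//B3LYP-D3(BJ)/def2-SVP gives a barrier, counted from the separated molecules, that is 6.7 kcal/mol higher, in electronic energy in the gas phase.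

Where does the step lead? The path ends with a reaction energy of -30.5 kcal/mol between the minima at the two ends of the path, in electronic energy at ωB97M-V/def2-TZVP//B3LYP-D3(BJ)/def2-SVP in the gas phase. We also write down a reaction energy of -28.4 kcal/mol between the minima at the two ends of the path, in electronic energy at B3LYP-D3(BJ)/def2-SVP in the gas phase. Beside these stands a reaction energy of -36.3 kcal/mol between the separate, relaxed molecules of the two sides, in electronic energy at ωB97M-V/def2-TZVP//B3LYP-D3(BJ)/def2-SVP in the gas phase. The blind forecast of -21.0 kcal/mol for the reaction energy in electronic energy between the separate, relaxed molecules of the two sides at ωB97M-V/def2-TZVP//B3LYP-D3(BJ)/def2-SVP in the gas phase lies 15.3 kcal/mol over the calculated value.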